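`FC(F)(F)[C:4]([O:6][C@@H:5](c1cccnc1)[CH:2]=[CH2:1])=[NH:9]`

Six atoms make up the ring in which the bonds change, and a careful reader checks each one against the drawing: N9, C4, O6, C5, C2 and C1. The step as drawn is `FC(F)(F)[C:4]([O:6][C@@H:5](c1cccnc1)[CH:2]=[CH2:1])=[NH:9]>>FC(F)(F)[C:4](=[O:6])[NH:9][CH2:1]/[CH:2]=[CH:5]/c1cccnc1`. As drawn, from left to right, this step is a [3,3]-sigmatropic rearrangement of an allylic imidate to an amide (the Overman type).

Test the left side. C4 carries the trifluoromethyl group, is double-bonded to N9 and single-bonded to O6. O6 is joined to C5, and C5 bears the pyridine ring and the alkene carbons C2 and C1. Now test the right side. N9 keeps its hydrogen and is bonded to C1, C4 is double-bonded to O6, and the double bond between C2 and C5 is drawn trans. The trifluoromethyl group stays on C4 and the pyridine ring stays on C5.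

The bookkeeping is therefore plain: N9-C1 forms and O6-C5 breaks. In the drawing, C4-O6 rises to a double bond and C5-C2 rises to a double bond, while N9-C4 drops to a single bond and C2-C1 drops to a single bond. A drawing tells what is joined at the two ends and leaves open what happens between them. Figures have to settle that, and their terms need stating: here the level is B3LYP-D3(BJ)/def2-SVP in the gas phase, energies are told in electronic energy and a barrier is measured from the minimum at the reactant end of the path, save where something else is named. Likewise, the bond orders are of Wiberg's kind, in the IAO basis.

At a point near the start of the path, how far apart do N9 and C1 stand, and how long is O6-C5? 4% into the stretch of the path in which the bonds change, the electronic energy at B3LYP-D3(BJ)/def2-SVP in the gas phase stands at 14.7 kcal/mol above the minimum at the reactant end of the path; N9-C1 is 2.66 Å long (bond order 0.03), O6-C5 is 1.53 Å long (0.80).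

Where does the transition state lie? The transition state comes at 44% of the stretch of the path in which the bonds change.

How high is that saddle point? The climb comes out as a barrier of 25.5 kcal/mol above the minimum at the reactant end of the path, in electronic energy at B3LYP-D3(BJ)/def2-SVP in the gas phase. Beside it stands a barrier of 31.3 kcal/mol above the minimum at the reactant end of the path, in electronic energy at ωB97M-V/def2-TZVP//B3LYP-D3(BJ)/def2-SVP in the gas phase.

How far have the forming and breaking bonds got at that saddle point? At the transition state the two forming and breaking bonds stand, on average, at 42% of their change in bond order; under 40% counts as early and over 60% as late, so it is central; the per cent of the stretch measures something else, the place on the way.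

Do N9-C1 and O6-C5 change together, or one after the other? Along the path O6-C5 changes before N9-C1.

By how much of the stretch does each bond reach the middle of its change? O6-C5 has made half of its change by 36% of the stretch of the path in which the bonds change, and N9-C1 has made half of its change by 64% of that stretch. The path has a single stage.

Where, next, do N9-C1 and O6-C5 stand? 49% into the stretch of the path in which the bonds change, the electronic energy at B3LYP-D3(BJ)/def2-SVP in the gas phase stands at 25.2 kcal/mol above the minimum at the reactant end of the path; N9-C1 is 2.26 Å long (bond order 0.29), O6-C5 is 2.05 Å long (0.29). The path goes on beyond the point at 49% of that stretch: the energy there is still 47.4 kcal/mol above the minimum at the product end of the path. The calculation gives a -22.2 kcal/mol reaction energy between the minima at the two ends of the path, in electronic energy at B3LYP-D3(BJ)/def2-SVP in the gas phase.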